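In `C[C@@H:8]1[O:1][C:3](=O)[CH2:4][CH:9]=[C:7]1c1ccc(Cl)cc1>>C/[CH:8]=[C:7](/c1ccc(Cl)cc1)[CH:9]=[CH2:4].O=[C:3]=[O:1]`, two bonds have to break, C4-C3 and C8-O1, and what is made on the right are double bonds between atoms already joined. As drawn, from left to right, this step is a retro-hetero-Diels-Alder loss of carbon dioxide from a 3,6-dihydro-2-pyranone to a diene. The reactant is a six-membered ring of five carbon atoms and one oxygen atom. In ring order, O1 is bonded to the carbonyl carbon C3, C3 to the methylene carbon C4, C4 to C9, C9 by a double bond to C7, C7 to C8, and C8 back to O1. The exocyclic carbonyl oxygen on C3 completes an ester group with O1. C8 carries a methyl group and one hydrogen and is the one stereocentre of the molecule. C7 carries a para-chlorophenyl group, and C9 carries one hydrogen. The right side holds two separate molecules. One is carbon dioxide, in which C3 stands between O1 and the carbonyl oxygen it already bore, and O1-C3 rises to a double bond. The other is an open-chain diene whose four chain carbons run C4, C9, C7, C8. C4-C9 rises to a double bond, and C4 becomes a methylene end. C9-C7 drops to a single bond. C7-C8 rises to a double bond, across which the para-chlorophenyl group on C7 and the methyl group on C8 are drawn trans. The stereocentre at C8 is gone in the diene. Electronic energies in the gas phase are used throughout; by reaction energy is meant the difference between the separate, relaxed molecules of the two sides; the geometries come from B3LYP-D3(BJ)/def2-SVP and stay the same at both levels. This step's reaction energy reads 5.4 kcal/mol at B3LYP-D3(BJ)/def2-SVP and -1.0 kcal/mol at B3LYP-D3(BJ)/def2-TZVP; that is a shift of -6.4 kcal/mol; so the reaction energy changes sign with the level. For this class (492 counted steps), the median shift is -6.4 kcal/mol, with eight of ten between -7.1 kcal/mol and -5.9 kcal/mol; among those counted, this step lies inside that span. On a further step of the class, the class's rule gives that step's reaction energy at B3LYP-D3(BJ)/def2-TZVP as the one at B3LYP-D3(BJ)/def2-SVP less 6.4 kcal/mol, allowing 0.7 kcal/mol (how far that span reaches from its median); the margin tells how well the one level can stand in for the other in this class, not how accurate either is. Worked on this step, 5.4 kcal/mol less 6.4 kcal/mol makes -1.0 kcal/mol: the value at B3LYP-D3(BJ)/def2-TZVP, to the tenth. On the same geometries ωB97M-V/def2-TZVP gives this step a reaction energy of +5.0 kcal/mol. Whether the step is uphill or downhill therefore depends on the level.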